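Let us begin with what the forecaster sees: the structures, the list of bonds that change, and what is being asked, with not one number from the calculation. We put the same drawing on the board, the substrate and the pyridone on the left: `Clc1c(c(ccc1)NC(c1ccc(cc1)-c1ccccc1)=O)[C@@](OC)([O-:4])[NH2+:9]CCC.c1cc[c:6]([nH:2]c1)=[O:8]>>c1cc(ccc1)-c1ccc(cc1)C(Nc1cccc(Cl)c1[C@@]([NH:9]CCC)(OC)[OH:4])=O.[OH:8][c:6]1[n:2]cccc1`.

The change drawn is a proton relay via 2-pyridone which converts a zwitterionic tetrahedral adduct into the neutral form.

Let us read the left side. N9 carries H9 and a formal positive charge, O4 carries a formal negative charge, and both sit on the same carbon. In the pyridone, N2 carries H2, and C6 bears O8. Two bonds form, O4-H2 and H9-O8, and two break, N9-H9 and N2-H2. What the forecaster cannot see is how high the barrier stands, or how long any of these four bonds is at the saddle point.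

So we follow its reasoning. The forecaster reasoned that the charge-separated arrangement was badly unstable in the gas phase. It expected a large driving force from removing that separation, far outweighing the cost of changing the tautomer. The barrier should therefore be very low.

Then the lengths. The forecaster reasoned that the alkoxide O4 was the strongest base present. N2-H2 should therefore be clearly stretched at the saddle point, with H2 nearer N2. The forecaster expected O8 to pull on H9 only as negative charge built on the pyridone. N9-H9 should therefore be only moderately stretched.

Now we turn to the calculation.

The neural network potential OrbMol v2 provided the energies and structures.

Counting starts at the minimum on the reactant side, in gas-phase free energy (Grimme's treatment of low modes, at 298 K and 1 atm); at the reactant end the molecules form a single complex.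

The Wiberg bond orders come from GFN2-xTB.

How high is the step? The calculation arrives at a barrier that comes to 4.3 kcal/mol. The blind forecast of 2.0 kcal/mol for the barrier turned out 2.3 kcal/mol too low. One arrangement and conformer of the partners was followed, and a lower one is not ruled out.

Beside it we write a reaction energy that comes to 1.4 kcal/mol from the first minimum to the last, where the products remain together as one complex. At this level, from complex to complex, the step is slightly uphill, so the guess of a large driving force did not hold.

Next we look at the two bonds that form. O4-H2 at the transition state, 1.09 Å, is shorter than H9-O8, 1.37 Å. For comparison, the optimised structures give an O4-H2 length of 1.00 Å at the product end of the path and an H9-O8 distance of 1.00 Å in the path's last minimum. We can add the computed bond orders for this pair, with an O4-H2 bond order of 0.60 at the saddle point and an H9-O8 bond order of 0.28. Inside the pyridone ring's carbonyl unit, the saddle point has an O8-C6 bond order of 1.34.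

What about the proton on N9? Here we compare an N9-H9 distance of 1.04 Å at the path's reactant end with N9-H9 at 1.16 Å in the transition state. The same bond has an N9-H9 bond order of 0.60. The forecast of 1.15 Å for N9-H9 lay 0.01 Å too short.

That leaves the proton on N2. Our board now carries N2-H2 at 1.05 Å at the start of the path and an N2-H2 distance of 1.44 Å at the saddle point. This bond has an N2-H2 bond order of 0.26. The guess of 1.28 Å for N2-H2 ended up 0.16 Å too short. The potential was fitted to ωB97M-V/def2-TZVPD. To agree with DFT on steps of this kind, the energy of the saddle point was lowered by three tenths of a kcal/mol. The drawing leaves out a hydrogen bond from a hydrogen on nitrogen of the substrate to O4, present at all three points.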